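The bonds to be made and broken are named by the atom labels of the reaction as drawn: `[CH3:7][OH:4].CC(C)C[C:3](C1CC1)=[O:8]>>[CH2:7]=[O:4].CC(C)C[C@@H:3](C1CC1)[OH:8]`. The step drawn here, read from left to right, is an uncatalysed transfer of two hydrogens from an alcohol to a carbonyl group. Two bonds are new: H7-C3 forms at the carbonyl carbon, and H4-O8 forms at the carbonyl oxygen. Two are lost: H7-C7 breaks at the alcohol carbon, and O4-H4 breaks at the hydroxyl oxygen. Two further bonds change their order: C3-O8 drops to a single bond, and C7-O4 rises to a double bond. The alcohol is methanol, `[CH3:7][OH:4]`. Its carbon, C7, bears three hydrogens and O4. Of the three hydrogens, H7 is the one that reacts, and the other two stay on C7. O4 bears H4, the hydroxyl hydrogen. The carbonyl partner is a ketone, `CC(C)C[C:3](=[O:8])C1CC1`. Its carbonyl carbon, C3, is double-bonded to O8 and bears two carbon groups: an isobutyl chain, joined through its methylene end, and a cyclopropyl group, joined through one ring carbon. The cyclopropyl group is a three-membered carbon ring, and the chain branches into two methyl groups. Both groups are drawn unchanged on the two sides of the arrow. The products are formaldehyde, `[CH2:7]=[O:4]`, and a secondary alcohol, `CC(C)C[C@H:3]([OH:8])C1CC1`. In the alcohol, C3 now bears the former H7, O8 and the two carbon groups, and it is drawn with one defined configuration, while O8 now bears the former H4. In formaldehyde, C7 keeps two hydrogens. On geometries from B3LYP-D3(BJ)/def2-SVP throughout: electronic energies in the gas phase, with barriers from the separated molecules. Between B3LYP-D3(BJ)/def2-SVP and B3LYP-D3(BJ)/def2-TZVP this step's barrier moves by +5.7 kcal/mol: from 24.8 kcal/mol to 30.5 kcal/mol. For that change the class's median is +5.5 kcal/mol over 123 steps computed alike; eight of ten lie between +4.4 kcal/mol and +6.3 kcal/mol; this step lies inside that span. What to allow for on a next step of this class computed alike: 1.1 kcal/mol around the barrier at B3LYP-D3(BJ)/def2-SVP with the class's median added, as in eight of ten or more of these steps. For this step too the sum came within the allowance: 30.3 kcal/mol, 0.2 kcal/mol from its barrier at B3LYP-D3(BJ)/def2-TZVP; without the median added the miss is 5.7 kcal/mol; this step is itself among the 123 steps counted.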